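Which bonds change when the two molecules of `N#Cc1ccc([C:2]#[N+:1][S-:7])cc1.C[C:8]#[C:6]Br>>C[c:8]1[c:2](-c2ccc(C#N)cc2)[n:1][s:7][c:6]1Br` combine, and what does each reacting atom bear in the product? In `N#Cc1ccc([C:2]#[N+:1][S-:7])cc1`, the carbon C2 carries a benzene ring, and that ring holds a cyano group at the position para to C2. C2 is triply bonded to N1, N1 has a positive formal charge, and S7, bonded to N1 alone, has a negative formal charge. In `C[C:8]#[C:6]Br`, C8 carries a methyl group, C6 carries a bromine atom, and C8-C6 is a triple bond. The step drawn here, read from left to right, is a 1,3-dipolar cycloaddition of a nitrile sulfide to an alkyne.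

The chain of C2, N1 and S7 is the three-atom unit, with C2 and S7 as its two ends. The alkyne supplies two atoms, C8 and C6. At one end, C2-C8 forms, a new bond between the carbon with the benzene ring and the carbon with the methyl group. At the other end, S7-C6 forms, a new bond between the sulfur and the carbon with the bromine atom. Two bonds form, and no bond breaks. The pairing is fixed by the drawing: the methyl-bearing carbon joins C2, and the bromine-bearing carbon joins S7. The cyano group, the benzene ring, the methyl group and the bromine atom hold no bond that changes.

New in the product `C[c:8]1[c:2](-c2ccc(C#N)cc2)[n:1][s:7][c:6]1Br` is a five-membered ring of C2, N1, S7, C6 and C8, in which C2-N1 and C8-C6 are ring bonds, neither of them triple. N1 and S7 now bear no formal charge, and C2, C8 and C6 each bear their original group on the ring.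

Both barriers count from the separated molecules, at B3LYP-D3(BJ)/def2-SVP in the gas phase, with geometries and harmonic frequencies of that level; in this class two molecules meet at the saddle point. Zero-point energy is what a molecule's vibrations keep at absolute zero; a barrier takes in its change from starting point to saddle point. A correction of +0.5 kcal/mol leads from 11.1 kcal/mol in electronic energy to 11.6 kcal/mol with zero-point energy. Over 337 counted reactions of the class: a median of +0.5 kcal/mol, +0.3 kcal/mol to +0.8 kcal/mol for four in five. A margin of 0.3 kcal/mol around the electronic barrier plus 0.5 kcal/mol took in at least four in five of these reactions: keep it for a further reaction. Here: 11.1 kcal/mol plus 0.5 kcal/mol makes 11.6 kcal/mol, against 11.6 kcal/mol computed: 0.0 kcal/mol apart, inside the margin.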